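Question: which bonds are made and which bonds change in the step `CO[C:7](=[CH2:9])[C:4](OC)=[CH2:1].CC[CH:8]=[S:6]>>CC[C@H:8]1[CH2:9][C:7](OC)=[C:4](OC)[CH2:1][S:6]1`?

As drawn, from left to right, this step is a hetero-Diels-Alder reaction of a diene with a thiocarbonyl compound.

C9-C8 forms and C1-S6 forms. The drawing cuts no connection between atoms: C8-S6 drops to a single bond, C9-C7 drops to a single bond and C4-C1 drops to a single bond, while C7-C4 rises to a double bond. The diene `[CH2:9]=[C:7](OC)[C:4](=[CH2:1])OC` is a chain of four carbons, C1, C4, C7 and C9, with a double bond at each end. C1 and C9 are methylene ends with no substituent, and the inner pair, C4 and C7, each bear a methoxy group. The thiocarbonyl compound `CC[CH:8]=[S:6]` is a thioaldehyde: S6 is doubly bonded to C8, and C8 carries an ethyl group and one hydrogen. The product `CC[C@H:8]1[CH2:9][C:7](OC)=[C:4](OC)[CH2:1][S:6]1` is a six-membered ring of one sulfur atom and five carbons. C8 is a stereocentre in the product as drawn, with the ethyl group, hydrogen, S6 and C9 as its four substituents. At the transition state the reacting atoms form a ring of six atoms, and that transition state is exo, with the ethyl group as the reference.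

Reaction energies are differences between the separate, relaxed molecules of the two sides; the two levels differ in how the energy is computed, not in the structures: the geometries are those of B3LYP-D3(BJ)/def2-SVP; the energies are electronic, in the gas phase.

From B3LYP-D3(BJ)/def2-SVP to ωB97M-V/def2-TZVP this step's reaction energy goes from -32.0 kcal/mol to -33.0 kcal/mol: a shift of -1.0 kcal/mol.

Among the 160 steps counted for this class, the same change of level shifts the reaction energy by -3.8 kcal/mol in the median, by -5.9 kcal/mol to -1.6 kcal/mol in eight of ten; this step is not among those counted; it lies over that span.

On a further step of the class, the class's rule gives that step's reaction energy at ωB97M-V/def2-TZVP as the one at B3LYP-D3(BJ)/def2-SVP less 3.8 kcal/mol, give or take 2.2 kcal/mol (how far that span reaches from its median); the margin tells how well the one level can stand in for the other in this class, not how accurate either is; a margin of more than half the median (2.2 kcal/mol on 3.8 kcal/mol) leaves the sign of the shift settled in eight cases of ten and its size open between -5.9 kcal/mol and -1.6 kcal/mol: what carries over is which way, not how far.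

On this step: -32.0 kcal/mol less 3.8 kcal/mol gives -35.8 kcal/mol; the calculation at ωB97M-V/def2-TZVP has -33.0 kcal/mol, 2.8 kcal/mol away, outside the margin; without the median shift the two values lie 1.0 kcal/mol apart: on this step the rule widens the gap.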